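Which bonds change in `C[O:7][C:5](=O)[N:9]=[C:8]=N>>[H]/N=[C:8](\[N:9]=[C:5]=O)[O:7]C`, and how is the barrier of this step to be read?

C8-O7 has to be made and O7-C5 has to be broken. A carbon-oxygen bond forms, a carbon-oxygen bond breaks, a carbon-nitrogen single bond becomes a double bond and a carbon-nitrogen double bond becomes a single bond: this pattern the step shares with the other members of its class, steps that start from one molecule, all from a public data set, all recomputed at one level. Membership goes by the changing bonds and by which of them share an atom, not by what else the molecule bears; the largest member has 9 non-hydrogen atoms.

Let us take the reactant along its chain. A methyl group sits on O7, and O7 is joined to C5, a carbonyl carbon that also carries its carbonyl oxygen and N9. N9 is doubly bonded to C8, and C8 is doubly bonded to a terminal nitrogen that bears one hydrogen. N9, C8 and that terminal nitrogen make up a carbodiimide unit. C5 and C8 are both neighbours of N9. At the saddle point, C8, O7, C5 and N9 form a ring of four atoms. C8-N9 drops to a single bond, and N9-C5 rises to a double bond. What is new in the product is an isocyanate group on N9, with C5 doubly bonded to N9 and to its oxygen, and a methoxy group on C8, through the new bond to O7.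

B3LYP-D3(BJ)/def2-SVP, gas phase, for energies, geometries and harmonic frequencies alike; in this class one molecule passes through the saddle point, and both barriers count from the minimum at the reactant end of the path. The energy that vibrations keep at absolute zero, the zero-point energy, differs between starting point and saddle point: that difference is added to the electronic barrier. This step has an electronic barrier of 35.8 kcal/mol; with zero-point energy it stands at 34.9 kcal/mol: a correction of -0.9 kcal/mol. Four in five of 66 counted steps of the class show a correction from -2.8 kcal/mol to -1.3 kcal/mol, median -2.2 kcal/mol; this step's correction lies over that range. For a further step of the class: its electronic barrier less 2.2 kcal/mol, margin 0.9 kcal/mol: enough in at least four of five counted steps. 35.8 kcal/mol less 2.2 kcal/mol leaves 33.6 kcal/mol; computed: 34.9 kcal/mol; the gap, 1.3 kcal/mol, lies outside the margin.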